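You keep talking about "the barrier" of this step, yet I have seen several numbers for one saddle point, so which one is it?

Good question. We begin with the structures, and here is the step: `[CH2:2]=[N+:8]=[N-:3].CN(c1ccccc1)[C:5]#[N:7]>>CN(c1ccccc1)[C:5]1=[N:7][N:3]=[N:8][CH2:2]1`. On the left stands a molecule whose C2 is a methylene end, carrying two hydrogens and bonded to N8. N8 bears the formal positive charge, and N3, at the far end, bears the formal negative charge. On the right, C5 is the carbon of the cyano group, and it sits on a nitrogen that carries a methyl group and a phenyl ring. N7 is the other end of the cyano group and has no substituent. Two bonds form, C2-C5 and N3-N7, and they close a ring of five atoms: C2, C5, N7, N3 and N8. C2-N8 drops to a single bond, and C5-N7, triple in the drawing, is double in the product. As drawn, from left to right, this step is a 1,3-dipolar cycloaddition of a diazo compound to a nitrile.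

The drawing leaves questions open. How high does the saddle point stand? What becomes of that height when the same structures are evaluated at other levels of theory? What does a continuum solvent do to it? And where does the step end in energy?

A barrier is a difference of two energies, so its number means something only once we say which energy, which zero, which level and which medium. Let us agree that unless something else is named, an energy here is an electronic energy at ωB97M-V/def2-TZVP on geometries from B3LYP-D3(BJ)/def2-SVP in the gas phase, and a barrier is counted from the separated molecules. The step then has a barrier in electronic energy above the separated molecules at ωB97M-V/def2-TZVP//B3LYP-D3(BJ)/def2-SVP in the gas phase that comes to 22.7 kcal/mol.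

Now keep the atoms where they are and change only the way their energy is evaluated. Keeping the structures of the saddle point and of the minima on both sides as B3LYP-D3(BJ)/def2-SVP gave them, the barrier in electronic energy above the separated molecules in the gas phase is 19.2 kcal/mol at B3LYP-D3(BJ)/def2-SVP, 24.9 kcal/mol at M06-2X/def2-TZVP, 18.2 kcal/mol at PBE0-D3(BJ)/def2-SVP and 22.7 kcal/mol at ωB97M-V/def2-TZVP. Two of these levels can also be read as shifts from the level that supplied the geometries. Going from B3LYP-D3(BJ)/def2-SVP to M06-2X/def2-TZVP//B3LYP-D3(BJ)/def2-SVP, in electronic energy in the gas phase, raises the barrier, counted from the separated molecules, by 5.7 kcal/mol. In the second case, going from B3LYP-D3(BJ)/def2-SVP to PBE0-D3(BJ)/def2-SVP//B3LYP-D3(BJ)/def2-SVP, in electronic energy in the gas phase, moves the barrier, counted from the separated molecules, by 1.0 kcal/mol, which counts as about the same.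

Last comes the medium, and each of two solvents appears here through two continuum models. Going from the gas phase to a conductor-like polarizable continuum model of acetonitrile at B3LYP-D3(BJ)/def2-SVP, in electronic energy, moves the barrier, counted from the separated molecules, by 0.1 kcal/mol, which counts as about the same. With the second model, going from the gas phase to the SMD (solvation model based on density) continuum model of acetonitrile at B3LYP-D3(BJ)/def2-SVP, in electronic energy, moves the barrier, counted from the separated molecules, by 0.3 kcal/mol, which counts as about the same. Now the other solvent. Going from the gas phase to a conductor-like polarizable continuum model of toluene at B3LYP-D3(BJ)/def2-SVP, in electronic energy, moves the barrier, counted from the separated molecules, by 0.2 kcal/mol, which counts as about the same. With its second model, going from the gas phase to the SMD (solvation model based on density) continuum model of toluene at B3LYP-D3(BJ)/def2-SVP, in electronic energy, raises the barrier, counted from the separated molecules, by 1.1 kcal/mol.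

That leaves the end of the path, the ring itself. The step shows a -14.5 kcal/mol reaction energy in electronic energy between the minima at the two ends of the path at B3LYP-D3(BJ)/def2-SVP in the gas phase. The path shows a -19.4 kcal/mol reaction energy in electronic energy between the minima at the two ends of the path at ωB97M-V/def2-TZVP//B3LYP-D3(BJ)/def2-SVP in the gas phase.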